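Start with what is on the page, the way you would size up two bottles before a reaction. The diene `Cl[C:5]([CH:4]=[CH2:3])=[CH2:2]` has a chlorine on C5, one of its two inner carbons. C2 is the methylene right next to that chlorine-bearing carbon, while C3 is the methylene at the other end, beyond C4. Its partner `COC(=O)[C:8](CO)=[CH2:9]` carries an ester group and a hydroxymethyl group on C8, and C9 is a bare methylene. So one alkene carbon has two groups on it and the other has only hydrogens.

Two new bonds must form, and there are two ways to pair the ends. On the para paths C2-C9 and C3-C8 form, and the product is `COC(=O)[C@@:8]1(CO)[CH2:3][CH:4]=[C:5](Cl)[CH2:2][CH2:9]1`. On the meta paths the pairing swaps: C3-C9 and C2-C8 form, and the product is `COC(=O)[C@@:8]1(CO)[CH2:9][CH2:3][CH:4]=[C:5](Cl)[CH2:2]1`. In the para product C5 stands across the ring from C8, and in the meta product C2 alone separates them. Either way C4-C5 rises to a double bond, while C3-C4, C5-C2 and C8-C9 drop to single bonds. Each pairing also comes in an exo and an endo form, which gives four named paths from the same two molecules: exo para, exo meta, endo para and endo meta. In all four the reacting atoms form a ring of six atoms at the transition state, with the diene s-cis.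

The forecaster reasoned that the chlorine on C5 would give C2 the larger share of the frontier electron density. It reasoned that the ester group would leave C9 as the most electrophilic end of the partner. Matching those two ends would mean C2 joining C9, the para pairing. The forecaster expected that the meta barriers would lie clearly above the para ones, with C2 set against the substituted carbon C8. The forecaster judged that endo against exo would be a smaller effect. It thought that the ester group should do better over the diene than the hydroxymethyl group, and that the endo form should have the lower barrier in each pairing.

Unless something else is named, an energy here is an electronic energy at ωB97M-V/def2-TZVP on geometries from B3LYP-D3(BJ)/def2-SVP in the gas phase, and a barrier is counted from the separated molecules. The blind forecast that the barriers would rise in the order the endo para path, the exo para path, the endo meta path and the exo meta path stays open: the calculation does not settle it: in rising order of the barrier in electronic energy above the separated molecules at ωB97M-V/def2-TZVP//B3LYP-D3(BJ)/def2-SVP in the gas phase: the exo para path, 17.6 kcal/mol, and the endo para path, 18.0 kcal/mol, and the endo meta path, 18.1 kcal/mol, and the exo meta path, 18.3 kcal/mol, about the same.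

Back to the structures, and to the two new bonds at each transition state. Bond orders are Wiberg bond orders in the IAO basis, at B3LYP-D3(BJ)/def2-SVP. The calculation has C3-C8 at 2.50 Å and C2-C9 at 2.10 Å at the transition state of the exo para path, and the two forming bonds have made 33% of their change in bond order on average. Next comes C3-C9 at 2.12 Å and C2-C8 at 2.48 Å at the transition state of the exo meta path, and the two forming bonds have made 33% of their change in bond order on average. Then there is C3-C8 at 2.57 Å and C2-C9 at 2.06 Å at the transition state of the endo para path, and the two forming bonds have made 34% of their change in bond order on average. The fourth structure has C3-C9 at 2.09 Å and C2-C8 at 2.49 Å at the transition state of the endo meta path, and the two forming bonds have made 34% of their change in bond order on average.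

Now set the two para barriers against each other. The barrier in electronic energy above the separated molecules at ωB97M-V/def2-TZVP//B3LYP-D3(BJ)/def2-SVP in the gas phase of the exo para path and that of the endo para path lie 0.4 kcal/mol apart, which counts as about the same. The exo para path and the endo para path lie too close to name a winner. Across all four paths the calculation comes to a range of 0.7 kcal/mol between the lowest and the highest value of the barrier in electronic energy above the separated molecules at ωB97M-V/def2-TZVP//B3LYP-D3(BJ)/def2-SVP in the gas phase in the series.

The four paths end in two products, and the energy of reaction is the next thing to check. In rising order of the reaction energy in electronic energy between the separate, relaxed molecules of the two sides at ωB97M-V/def2-TZVP//B3LYP-D3(BJ)/def2-SVP in the gas phase: the endo meta path, -48.7 kcal/mol, and the endo para path, -48.7 kcal/mol, and the exo meta path, -48.7 kcal/mol, and the exo para path, -48.7 kcal/mol, about the same.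

That leaves the shape of the saddle points themselves. The transition state is early in all four paths. On the para side, C2-C9 is further along than C3-C8 at the transition state of the exo para path, and C2-C9 is further along than C3-C8 at the transition state of the endo para path. Turning to the meta pairing, at the transition state of the endo meta path, C2-C8 is less advanced than C3-C9. One scale rates both new bonds of each structure at once: in rising order of the synchronicity at the transition state: the endo para path, 0.64; the exo para path, 0.71, and the endo meta path, 0.72, and the exo meta path, 0.74, about the same.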